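`C=[C:4]=[N:9]/[C:1](C)=[CH:8]/N`

A: Start with the ring in which the bonds change: C4, N9, C1 and C8, four atoms. In the open chain `C=[C:4]=[N:9]/[C:1](C)=[CH:8]/N` three of the four links are already there. C4 is doubly bonded to N9, N9 is singly bonded to C1, and C1 is doubly bonded to C8. The missing link is C8-C4.

B: And the groups outside that ring?

A: C4 carries a terminal methylene group through a second double bond. C1 carries a methyl group. C8 carries one hydrogen and the amino group. All three groups are still in place in the product `C=[C:4]1[N:9]=[C:1](C)[CH:8]1N`.

B: Then only one bond forms. What about the other three?

A: C8-C4 forms and closes the ring. C1-C8 drops to a single bond. C1-N9 rises to a double bond. N9-C4 drops to a single bond. Nothing breaks. The methylene group stays doubly bonded to C4 as drawn.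

B: Good. Then the open questions are these. How high is the climb? Where on the way does the saddle point lie? Is there one stage or are there several? And how long is C8-C4 at each end of the stretch?

A: Conventions come next, ahead of any number. For the energies, energies are given in electronic energy at B3LYP-D3(BJ)/def2-SVP in the gas phase, unless something else is named, and a barrier is counted from the minimum at the reactant end of the path. For the bonding, charges are IAO charges and bond orders are Wiberg bond orders in the IAO basis.

B: Begin at the reactant end. Look at the gap between C8 and C4, and at the energy there.

A: In the calculation, 2% into the stretch of the path in which the bonds change, the electronic energy at B3LYP-D3(BJ)/def2-SVP in the gas phase stands at 19.8 kcal/mol above the minimum at the reactant end of the path; C8-C4 is 2.39 Å long (bond order 0.12).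

B: Now the top. Where does it lie?

A: On the computed path the transition state comes at 40% of the stretch of the path in which the bonds change. As a verdict on its character, judged by how far the bond changes have come, the transition state is central.

B: And the new bond itself, where does it pass its midpoint?

A: By its bond order, C8-C4 is half changed at 45% of the stretch of the path in which the bonds change.

B: Any sign of a resting place between the two ends?

A: The path runs in one stage.

B: Then the height of the top.

A: The path's own level yields a 31.1 kcal/mol barrier in electronic energy above the minimum at the reactant end of the path at B3LYP-D3(BJ)/def2-SVP in the gas phase. A single-point energy on the same geometries comes out as a 28.6 kcal/mol barrier in electronic energy above the minimum at the reactant end of the path at ωB97M-V/def2-TZVP//B3LYP-D3(BJ)/def2-SVP in the gas phase.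

B: Go on to the product end. The thing to look at is again the distance from C8 to C4, now as one side of a closed ring, with the energy that goes with it.

A: At that end of the computed path, 99% into the stretch of the path in which the bonds change, the electronic energy at B3LYP-D3(BJ)/def2-SVP in the gas phase stands at 12.6 kcal/mol above the minimum at the reactant end of the path; C8-C4 is 1.62 Å long (bond order 0.90).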